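What happens to the barrier of this ring closure when the cyclopropyl group on the alkene is replaced by a pentafluoroethyl group?

Good question, and we can begin with the drawing, before any number. The cyclopropyl member runs as `CC[C:2]#[N+:6][CH2-:4].C1CC1[CH:5]=[CH2:7]>>CC[C:2]1=[N:6][CH2:4][CH2:7][C@H:5]1C1CC1`. The partner `CC[C:2]#[N+:6][CH2-:4]` is the same in both members: its two ends are C2 and C4, with N6 between them, and C2 carries an ethyl group. The alkene `C1CC1[CH:5]=[CH2:7]` has the cyclopropyl group on C5 and only hydrogens on C7. In the other member the alkene is `FC(F)(F)C(F)(F)[CH:5]=[CH2:7]`, with the pentafluoroethyl group on that same C5. The bonds that must form are C2-C5 and C4-C7. The group that varies sits directly on an atom that gains a bond, and C7, the other alkene carbon, is next to that atom. The product of the cyclopropyl member is `CCC1=NCC[C@H]1C1CC1`, which holds a five-membered ring.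

From the structures alone, a forecaster would start with the filled orbital of the dipole and the empty orbital of the alkene. The forecaster reasoned that anything pulling that empty orbital down should speed the reaction. It reasoned that the five fluorines would pull it down and would make C7 more open to attack by C4. The forecaster thought that the cyclopropyl group would act as a mild donor and would push the alkene's orbitals up. The forecaster concluded that the pentafluoroethyl alkene would have the lower barrier, and it also guessed how wide the gap between the members would be.

Before the energies, one convention: the level is ωB97M-V/def2-TZVP//B3LYP-D3(BJ)/def2-SVP in the gas phase, the energies are given in electronic energy and a barrier is counted from the separated molecules, unless something else is named. The blind forecast that the pentafluoroethyl member would have the lower barrier holds: the barrier in electronic energy above the separated molecules at ωB97M-V/def2-TZVP//B3LYP-D3(BJ)/def2-SVP in the gas phase for the pentafluoroethyl member, -0.9 kcal/mol, is lower than that for the cyclopropyl member, 6.7 kcal/mol. As to the size, the blind forecast of 4.0 kcal/mol for the gap by which the pentafluoroethyl member would lie below the other, both barriers taken in electronic energy above the separated molecules at ωB97M-V/def2-TZVP//B3LYP-D3(BJ)/def2-SVP in the gas phase, came out 3.6 kcal/mol too small. Stated from one member to the other, the barrier in electronic energy above the separated molecules at ωB97M-V/def2-TZVP//B3LYP-D3(BJ)/def2-SVP in the gas phase of the pentafluoroethyl member lies 7.6 kcal/mol below that of the cyclopropyl member.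

Now look at each transition state. A word on terms: by bond order is meant the Wiberg bond order in the IAO basis, by charge the IAO charge, at B3LYP-D3(BJ)/def2-SVP. The group that varies stands on C5, and the bonds to ask about are C2-C5, at that carbon, and C4-C7, at the other end of the alkene. C4-C7 and C2-C5 are about equally far along at the transition state of the cyclopropyl member, and at the transition state of the pentafluoroethyl member, C4-C7 and C2-C5 are about equally far along.

How evenly do the two bonds change between them? The synchronicity at the transition state of the pentafluoroethyl member, 0.90, is smaller than that at the transition state of the cyclopropyl member, 0.97.

And how far along is the whole step in each member? The transition state is early in both members. The two members are about the same in the mean share of their change in bond order that the two forming bonds have made, the charge on C2 and the charge on C4, all at the transition state.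

The alkene carbons carry the charges to read next, one at a time. For C5, the charge on C5 at the transition state of the pentafluoroethyl member, -0.21 e, is more negative than that at the transition state of the cyclopropyl member, -0.14 e. For C7, the charge on C7 at the transition state of the pentafluoroethyl member, -0.30 e, is more positive than that at the transition state of the cyclopropyl member, -0.33 e.

And where does the step end? The reaction energy in electronic energy between the separate, relaxed molecules of the two sides at ωB97M-V/def2-TZVP//B3LYP-D3(BJ)/def2-SVP in the gas phase for the pentafluoroethyl member, -80.1 kcal/mol, is lower than that for the cyclopropyl member, -77.7 kcal/mol.

Finally, the barrier in electronic energy above the separated molecules at B3LYP-D3(BJ)/def2-SVP in the gas phase for the cyclopropyl member, 4.1 kcal/mol, is higher than that for the pentafluoroethyl member, -4.7 kcal/mol.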